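Start with the ring of five atoms in which the bonds change, and find it in the reaction as drawn: `CC(=O)/[CH:9]=[S+:7]/[O-:4].COC(=O)C[C:5]#[CH:8]>>COC(=O)C[C:5]1=[CH:8][C@@H:9](C(C)=O)[S:7][O:4]1`. What can you read off? C9 carries the acetyl group and is double-bonded to S7, which bears O4; S7 has the formal plus charge and O4 the formal minus charge. In the other molecule, C5 and C8 are the two carbons of the triple bond. C8 is the terminal carbon with its hydrogen, and C5 carries the methylene group that leads to the ester group. Two bonds form, C9-C8 and O4-C5, and these close the ring. C9-S7 drops to a single bond, and C5-C8 drops to a double bond.

As drawn, from left to right, this step is a 1,3-dipolar cycloaddition of a sulfine (a thiocarbonyl oxide) to an alkyne. This sulfine has two forms, and this step starts from the one with the larger group on carbon across from the oxygen; its barrier and reaction energy count from that form alone.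

So what is open? How high is the barrier of this one saddle point? Is that one number or several? And how does it move with the kind of energy, and with the level of theory?

You need a convention here: energies are given in electronic energy at ωB97M-V/def2-TZVP//B3LYP-D3(BJ)/def2-SVP in the gas phase and a barrier is counted from the separated molecules, unless something else is named. For this saddle point the calculation gives a barrier of 18.4 kcal/mol in electronic energy above the separated molecules at ωB97M-V/def2-TZVP//B3LYP-D3(BJ)/def2-SVP in the gas phase.

Now go from one kind of energy to the next. Zero-point energy comes in with a barrier of 19.5 kcal/mol in electronic energy with zero-point energy above the separated molecules at ωB97M-V/def2-TZVP//B3LYP-D3(BJ)/def2-SVP in the gas phase.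

What about enthalpy? The enthalpy of activation is the difference in enthalpy between the transition state and the separated reactants. For this step you have a barrier of 19.0 kcal/mol in enthalpy above the separated molecules at ωB97M-V/def2-TZVP//B3LYP-D3(BJ)/def2-SVP in the gas phase. What does that switch do? The barrier, counted from the separated molecules, moves by 0.6 kcal/mol when enthalpy takes the place of electronic energy at B3LYP-D3(BJ)/def2-SVP in the gas phase: the two values count as about the same.

Free energy is next, and the step shows a barrier of 32.1 kcal/mol in free energy (harmonic, 1 atm) above the separated molecules at ωB97M-V/def2-TZVP//B3LYP-D3(BJ)/def2-SVP in the gas phase. Seen as a shift, the barrier, counted from the separated molecules, rises by 13.7 kcal/mol when free energy (harmonic, 1 atm) takes the place of electronic energy at B3LYP-D3(BJ)/def2-SVP in the gas phase.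

And the low modes? Their treatment brings a barrier of 33.2 kcal/mol in free energy (low modes after Grimme, 1 atm) above the separated molecules at ωB97M-V/def2-TZVP//B3LYP-D3(BJ)/def2-SVP in the gas phase. As a shift, the barrier, counted from the separated molecules, rises by 14.8 kcal/mol when free energy (low modes after Grimme, 1 atm) takes the place of electronic energy at B3LYP-D3(BJ)/def2-SVP in the gas phase.

What happens at the other standard state? With harmonic modes you get a barrier of 30.2 kcal/mol in free energy (harmonic, 1 M) above the separated molecules at ωB97M-V/def2-TZVP//B3LYP-D3(BJ)/def2-SVP in the gas phase. As a shift, the barrier, counted from the separated molecules, rises by 11.8 kcal/mol when free energy (harmonic, 1 M) takes the place of electronic energy at B3LYP-D3(BJ)/def2-SVP in the gas phase. With the treatment of the low modes you get a barrier of 31.3 kcal/mol in free energy (low modes after Grimme, 1 M) above the separated molecules at ωB97M-V/def2-TZVP//B3LYP-D3(BJ)/def2-SVP in the gas phase. As a shift, the barrier, counted from the separated molecules, rises by 12.9 kcal/mol when free energy (low modes after Grimme, 1 M) takes the place of electronic energy at B3LYP-D3(BJ)/def2-SVP in the gas phase.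

Now keep the geometries and change the level. Side by side, the barrier in electronic energy above the separated molecules in the gas phase, always with the saddle point and the minima on both sides as optimised at B3LYP-D3(BJ)/def2-SVP, comes to 8.7 kcal/mol at B3LYP-D3(BJ)/def2-SVP, 8.5 kcal/mol at B3LYP-D3(BJ)/6-31G(d), 15.3 kcal/mol at B3LYP-D3(BJ)/def2-TZVP, 14.5 kcal/mol at ωB97X-D/def2-SVP and 18.4 kcal/mol at ωB97M-V/def2-TZVP.

How does each compare with the level of the geometry? Take them one at a time: with B3LYP-D3(BJ)/def2-SVP as the reference, B3LYP-D3(BJ)/6-31G(d)//B3LYP-D3(BJ)/def2-SVP moves the barrier, counted from the separated molecules, by no more than 0.2 kcal/mol, in electronic energy in the gas phase: the two values count as about the same. Next, with B3LYP-D3(BJ)/def2-SVP as the reference, B3LYP-D3(BJ)/def2-TZVP//B3LYP-D3(BJ)/def2-SVP gives a barrier, counted from the separated molecules, that is 6.6 kcal/mol higher, in electronic energy in the gas phase. And for the last of the three, with B3LYP-D3(BJ)/def2-SVP as the reference, ωB97X-D/def2-SVP//B3LYP-D3(BJ)/def2-SVP gives a barrier, counted from the separated molecules, that is 5.8 kcal/mol higher, in electronic energy in the gas phase.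

Where does the step lead? The step has a reaction energy that comes to -56.7 kcal/mol in electronic energy between the minima at the two ends of the path at B3LYP-D3(BJ)/def2-SVP in the gas phase. The path shows a reaction energy that comes to -48.5 kcal/mol in electronic energy between the minima at the two ends of the path at ωB97M-V/def2-TZVP//B3LYP-D3(BJ)/def2-SVP in the gas phase.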